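Bonds to make and break, straight from the drawing: `C[C:3](C)=[S+:8][O-:5].c1ccc(C[C:1]#[CH:7])nc1>>C[C:3]1(C)[S:8][O:5][CH:7]=[C:1]1Cc1ccccn1`.
As drawn, from left to right, this step is a 1,3-dipolar cycloaddition of a sulfine (a thiocarbonyl oxide) to an alkyne.
Two bonds are new on the product side: C3-C1 and O5-C7.
No pair of atoms bonded on the left is apart on the right.
What is gone is multiple bonding: C3-S8 drops to a single bond, and C1-C7, triple on the left, drops to a double bond.
Now the molecules, for my own later reference.
The sulfine `C[C:3](C)=[S+:8][O-:5]` has C3 carrying two methyl groups and doubly bonded to S8; S8 carries a formal positive charge and is bonded to O5, which carries a formal negative charge.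
The alkyne `[CH:7]#[C:1]Cc1ccccn1` is a terminal one: C7 carries the hydrogen, and C1 carries a methylene group that links it to a pyridine ring, at the ring carbon next to the nitrogen.
C3-C1 joins the carbon with the two methyl groups to the alkyne carbon with the methylene group, and O5-C7 joins the oxygen to the alkyne carbon with the hydrogen.
The right side is one molecule, `C[C:3]1(C)[S:8][O:5][CH:7]=[C:1]1Cc1ccccn1`, with no formal charges and a five-membered ring made of C3, S8, O5, C7 and C1.
Electronic energies in the gas phase are used throughout; reaction energies are differences between the separate, relaxed molecules of the two sides; one set of geometries, optimised at B3LYP-D3(BJ)/def2-SVP, serves both levels.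
The reaction energy of this step is -49.0 kcal/mol at B3LYP/def2-SVP, -59.4 kcal/mol at B3LYP-D3(BJ)/def2-SVP: a shift of -10.4 kcal/mol.
Within the class, over 679 counted steps, shifts run from -10.6 kcal/mol to -6.5 kcal/mol in eight cases of ten, with a median of -8.7 kcal/mol; among those counted, this step lies inside that span.
Given a further step of the class, the class's rule gives its reaction energy at B3LYP-D3(BJ)/def2-SVP as the one at B3LYP/def2-SVP less 8.7 kcal/mol, allowing 2.2 kcal/mol, that span's farthest reach from its median; the margin is on the shift between the two levels alone, not on how accurate either level is.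
Applied to this step, the rule turns -49.0 kcal/mol into -57.7 kcal/mol (less 8.7 kcal/mol); the calculation at B3LYP-D3(BJ)/def2-SVP has -59.4 kcal/mol; 1.7 kcal/mol apart, inside the margin. The def2-SVP basis is too small for the bonds of oxidised sulfur. On the same geometries the more reliable ωB97M-V/def2-TZVP gives this step a reaction energy of -47.3 kcal/mol.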